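Bonds to account for in `C[N:3]([CH2:8][CH:6]=[CH2:4])[C:9](Oc1ccccc1)=[CH2:1]>>C/[N:3]=[C:9](\Oc1ccccc1)[CH2:1][CH2:4][CH:6]=[CH2:8]`: C1-C4 has to form and N3-C8 has to break. The step drawn here, read from left to right, is a Claisen-type [3,3]-sigmatropic rearrangement of an allyl vinyl or allyl aryl ether, sulfide or amine.

Reading the drawing: on the left, N3 carries a methyl group, the three-carbon chain C8, C6, C4 with its double bond at the C4 end, and C9, which holds the phenoxy group and the double bond to C1. On the right, C9-N3 rises to a double bond, C1-C9 drops to a single bond, C8-C6 rises to a double bond and C6-C4 drops to a single bond. The phenoxy group stays on C9 and the methyl group stays on N3. The chain has gone from N3 to C1, and its double bond now lies at the C8 end.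

The saddle point and the minima on both sides were optimised at B3LYP-D3(BJ)/def2-SVP in gas phase; every other level below is a single point on those geometries. At the saddle point the reacting atoms C1, C9, N3, C8, C6 and C4 form a ring of six atoms, lying roughly as in the boat form of cyclohexane.

Open questions: how high is the barrier, what is the reaction energy, and how far do these numbers differ from level to level on fixed structures?

Energies are given in electronic energy at B3LYP-D3(BJ)/def2-SVP in the gas phase and a barrier is counted from the reactant at its lowest located minimum, unless something else is named. The step has a barrier that comes to 34.3 kcal/mol above the reactant at its lowest located minimum, in electronic energy at B3LYP-D3(BJ)/def2-SVP in the gas phase. Between its two ends the calculation gives a reaction energy of -11.0 kcal/mol between the reactant and the product, each at its lowest located minimum, in electronic energy at B3LYP-D3(BJ)/def2-SVP in the gas phase.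

Now the levels that keep the basis set of the geometry's level and swap the functional side, beginning with B3LYP/def2-SVP. Here the step has a barrier that comes to 35.4 kcal/mol above the reactant at its lowest located minimum, in electronic energy at B3LYP/def2-SVP//B3LYP-D3(BJ)/def2-SVP in the gas phase. Its two ends are separated by a reaction energy of -11.2 kcal/mol between the reactant and the product, each at its lowest located minimum, in electronic energy at B3LYP/def2-SVP//B3LYP-D3(BJ)/def2-SVP in the gas phase. Set against B3LYP-D3(BJ)/def2-SVP, B3LYP/def2-SVP//B3LYP-D3(BJ)/def2-SVP raises the barrier, counted from the reactant at its lowest located minimum, by 1.1 kcal/mol; both barriers are in electronic energy in the gas phase.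

Then ωB97X-D/def2-SVP. Note for this one a barrier that comes to 40.5 kcal/mol above the reactant at its lowest located minimum, in electronic energy at ωB97X-D/def2-SVP//B3LYP-D3(BJ)/def2-SVP in the gas phase. Beside it goes a reaction energy of -11.6 kcal/mol between the reactant and the product, each at its lowest located minimum, in electronic energy at ωB97X-D/def2-SVP//B3LYP-D3(BJ)/def2-SVP in the gas phase. Set against B3LYP-D3(BJ)/def2-SVP, ωB97X-D/def2-SVP//B3LYP-D3(BJ)/def2-SVP raises the barrier, counted from the reactant at its lowest located minimum, by 6.2 kcal/mol; both barriers are in electronic energy in the gas phase.

Next, another basis set with the functional kept: B3LYP-D3(BJ)/6-31G(d). The step now shows a barrier that comes to 32.3 kcal/mol above the reactant at its lowest located minimum, in electronic energy at B3LYP-D3(BJ)/6-31G(d)//B3LYP-D3(BJ)/def2-SVP in the gas phase. The ends come out with a reaction energy of -13.1 kcal/mol between the reactant and the product, each at its lowest located minimum, in electronic energy at B3LYP-D3(BJ)/6-31G(d)//B3LYP-D3(BJ)/def2-SVP in the gas phase. Set against B3LYP-D3(BJ)/def2-SVP, B3LYP-D3(BJ)/6-31G(d)//B3LYP-D3(BJ)/def2-SVP lowers the barrier, counted from the reactant at its lowest located minimum, by 2.0 kcal/mol; both barriers are in electronic energy in the gas phase.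

Finally come two levels that differ from the geometry's level in both parts. One of them yields a barrier that comes to 34.8 kcal/mol above the reactant at its lowest located minimum, in electronic energy at PBE0-D3(BJ)/def2-TZVP//B3LYP-D3(BJ)/def2-SVP in the gas phase. With it stands a reaction energy of -11.6 kcal/mol between the reactant and the product, each at its lowest located minimum, in electronic energy at PBE0-D3(BJ)/def2-TZVP//B3LYP-D3(BJ)/def2-SVP in the gas phase. Set against B3LYP-D3(BJ)/def2-SVP, PBE0-D3(BJ)/def2-TZVP//B3LYP-D3(BJ)/def2-SVP moves the barrier, counted from the reactant at its lowest located minimum, by 0.5 kcal/mol: the two values count as about the same; both barriers are in electronic energy in the gas phase. The other yields a barrier that comes to 39.0 kcal/mol above the reactant at its lowest located minimum, in electronic energy at ωB97M-V/def2-TZVP//B3LYP-D3(BJ)/def2-SVP in the gas phase. With that stands a reaction energy of -11.7 kcal/mol between the reactant and the product, each at its lowest located minimum, in electronic energy at ωB97M-V/def2-TZVP//B3LYP-D3(BJ)/def2-SVP in the gas phase. Set against B3LYP-D3(BJ)/def2-SVP, ωB97M-V/def2-TZVP//B3LYP-D3(BJ)/def2-SVP raises the barrier, counted from the reactant at its lowest located minimum, by 4.7 kcal/mol; both barriers are in electronic energy in the gas phase.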